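`C[Si:1](C)(C)[C:6](c1ccc(Cl)cc1)=[O:9]`

Si1-O9 forms and Si1-C6 breaks in this reaction: `C[Si:1](C)(C)[C:6](c1ccc(Cl)cc1)=[O:9]>>C[Si:1](C)(C)[O:9][C:6]c1ccc(Cl)cc1`.

As drawn, from left to right, this step is a 1,2-shift of silicon from carbon to oxygen in an acylsilane.

What is the molecule on the left, `C[Si:1](C)(C)[C:6](=[O:9])c1ccc(Cl)cc1`? It is an acylsilane. C6 is the carbonyl carbon: it has a double bond to O9, a single bond to Si1 and a single bond to a carbon of a benzene ring. That ring bears a chlorine atom para to C6. Si1 carries three methyl groups in addition to C6.

Which atom changes partner, and what becomes of the double bond? Si1 passes from C6 to O9. C6-O9 drops to a single bond.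

What stands on the right, `C[Si:1](C)(C)[O:9][C:6]c1ccc(Cl)cc1`? It is a neutral siloxycarbene. O9 has two single bonds, one to Si1 and one to C6. C6 has two bonds only, to O9 and to the ring carbon, and it bears no hydrogen. Si1 is bonded to O9 and the three methyl groups.

By reaction energy is meant the difference between the reactant and the product, each at its lowest located minimum; both levels are run on one set of geometries, from B3LYP-D3(BJ)/def2-SVP; the energies are electronic, in the gas phase.

This step's reaction energy is 27.9 kcal/mol at B3LYP-D3(BJ)/def2-SVP and 24.5 kcal/mol at B3LYP-D3(BJ)/def2-TZVP; that is a shift of -3.4 kcal/mol.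

Over 105 counted steps of this class, the median shift is -3.7 kcal/mol, with eight of ten between -4.2 kcal/mol and -3.3 kcal/mol; this step is among those counted and lies inside that span.

As to a further step of the class, take 3.7 kcal/mol off its reaction energy at B3LYP-D3(BJ)/def2-SVP to estimate the one at B3LYP-D3(BJ)/def2-TZVP, give or take 0.5 kcal/mol, as far as that span reaches from the median; it is the shift's spread that the margin measures: how near either level comes to the true value is another matter.

Worked on this step, 27.9 kcal/mol less 3.7 kcal/mol makes 24.2 kcal/mol, where B3LYP-D3(BJ)/def2-TZVP gives 24.5 kcal/mol; the difference, 0.3 kcal/mol, is inside the margin.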